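Bonds to sort out in `O=[C:8]1[CH2:2][C@@H:9](c2ccccn2)[CH2:5]1>>O=[C:8]=[CH2:2].c1ccc([CH:9]=[CH2:5])nc1`: C2-C9 breaks, C5-C8 breaks, C2-C8 rises to a double bond, C9-C5 rises to a double bond. No bond appears between atoms that are not already joined in the ring.

Reactant: `O=[C:8]1[CH2:2][CH:9](c2ccccn2)[CH2:5]1`, a ketone with its carbonyl carbon in a four-membered all-carbon ring and a pyridine ring on the carbon across from the carbonyl. Ring walk, so I don't mix it up later: C8 carries the carbonyl oxygen and is bonded to C2 and C5, and C9 closes the ring between C2 and C5. C2 and C5 are both methylene carbons with two hydrogens each, and as drawn only the labels tell them apart. C9 carries one hydrogen and the pyridine ring. The pyridine is attached through the ring carbon next to its nitrogen, which puts that nitrogen two bonds from C9. C2-C9 ends on the pyridine-bearing carbon and C5-C8 on the carbonyl carbon; the two share no atom.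

The four ring carbons leave as two pairs. C8 and C2 become `[CH2:2]=[C:8]=O`, a ketene: the oxygen stays on C8, now the middle atom of the chain, and C2 is the methylene end with both its hydrogens. C9 and C5 become `[CH2:5]=[CH:9]c1ccccn1`, a vinylpyridine: C9 keeps its hydrogen and the pyridine ring, and C5 is the methylene end of the alkene. The ketene carries no substituent at all, and the whole pyridine ring ends up on the alkene.

32 reactions that we have computed ourselves make up a card of this reaction's class: each, as drawn, a [2+2] cycloreversion of a cyclobutanone to a ketene and an alkene, each with a path that joins its two ends; all of them start from a 2-substituted cyclobutanone or a 3-substituted cyclobutanone; this reaction, of which the same holds, is not among them. Energies are electronic energies at ωB97M-V/def2-TZVP//B3LYP-D3(BJ)/def2-SVP in the gas phase; a barrier counts from the minimum at the reactant end of the path. The card's median barrier, 55.2 kcal/mol, serves as the estimate for this reaction; eight of ten of the card's barriers lie between 49.3 kcal/mol and 58.6 kcal/mol. How far such an estimate carries, the members show: left out in turn and given the median of the others, they are missed by 3.6 kcal/mol on the mean; for 41% of them the estimate lies within two kcal/mol. Computed for this reaction itself, the barrier is 49.9 kcal/mol. That lies inside the span of the card's middle eight tenths. The estimate missed by 5.3 kcal/mol, too high; that is larger than the card's mean error of 3.6 kcal/mol. At the saddle point, C2-C9: between 2.46 Å and 2.65 Å in eight of ten of the card's reactions, 2.58 Å in their median, which is the estimate, 2.75 Å in the calculation, 0.17 Å apart; C5-C8: between 1.68 Å and 1.81 Å in eight of ten of the card's reactions, 1.73 Å in their median, which is the estimate, 1.72 Å in the calculation, 0.01 Å apart. By how far its bonds have changed, this is a central transition state.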